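The reactant `C[N:7]([OH:9])[N:8]([OH:6])[N:2](C)C` is a chain of three nitrogen atoms. The terminal N2 carries two methyl groups; the central N8 carries the hydroxyl group built from O6 and H6; the other end, N7, carries one methyl group and the hydroxyl oxygen O9. Both hydroxyl groups thus sit on neighbouring nitrogen atoms, and the dimethylamino group is attached to N8 alone. The products are `C[N:7]([N:8]=[O:6])[N:2](C)C` and water, `[OH2:9]`.

Reading the two sides against each other gives the list of changes. N8-N2 breaks and N7-N2 forms, so the dimethylamino group moves from the central nitrogen to its neighbour. N7-O9 breaks, O6-H6 breaks and O9-H6 forms, so the hydroxyl group on N7 leaves with the hydrogen of the other hydroxyl group as water. N8-O6 rises to a double bond, which leaves a nitroso group on N7. Three bonds break and two form within the same step, at five heavy atoms and one hydrogen.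

The saddle point for this step, and the minima on both sides of it, were optimised at B3LYP-D3(BJ)/def2-SVP in the gas phase; every other level treated below is a single point on those geometries. A word on conventions is needed here: unless something else is named, an energy here is an electronic energy at B3LYP-D3(BJ)/def2-SVP in the gas phase, and a barrier is counted from the minimum at the reactant end of the path.

Two questions are open for a reader who meets such a number in a paper. How high is the barrier of this migration with loss of water at the geometry's own level? And what do the other three levels give for the very same structures?

For the whole set of levels, the barrier in electronic energy above the minimum at the reactant end of the path in the gas phase, always with the saddle point and the minima on both sides as optimised at B3LYP-D3(BJ)/def2-SVP, comes to 47.2 kcal/mol at B3LYP-D3(BJ)/def2-SVP, 47.6 kcal/mol at B3LYP/def2-SVP, 56.5 kcal/mol at M06-2X/def2-TZVP and 53.9 kcal/mol at ωB97M-V/def2-TZVP.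

The reaction energies are a separate matter. The geometry's own level yields a -39.1 kcal/mol reaction energy in electronic energy between the minima at the two ends of the path at B3LYP-D3(BJ)/def2-SVP in the gas phase. Leaving out the dispersion term, one obtains a -39.4 kcal/mol reaction energy in electronic energy between the minima at the two ends of the path at B3LYP/def2-SVP//B3LYP-D3(BJ)/def2-SVP in the gas phase. The next single point returns a -33.2 kcal/mol reaction energy in electronic energy between the minima at the two ends of the path at M06-2X/def2-TZVP//B3LYP-D3(BJ)/def2-SVP in the gas phase. The fourth level has a -34.0 kcal/mol reaction energy in electronic energy between the minima at the two ends of the path at ωB97M-V/def2-TZVP//B3LYP-D3(BJ)/def2-SVP in the gas phase.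

What remains is the size of each shift in the barrier against the level of the geometry, taken in the same order of levels. To begin, in electronic energy in the gas phase, the change from B3LYP-D3(BJ)/def2-SVP to B3LYP/def2-SVP//B3LYP-D3(BJ)/def2-SVP moves the barrier, counted from the minimum at the reactant end of the path, by 0.4 kcal/mol, which counts as about the same. Next, in electronic energy in the gas phase, the change from B3LYP-D3(BJ)/def2-SVP to M06-2X/def2-TZVP//B3LYP-D3(BJ)/def2-SVP raises the barrier, counted from the minimum at the reactant end of the path, by 9.3 kcal/mol. Finally, in electronic energy in the gas phase, the change from B3LYP-D3(BJ)/def2-SVP to ωB97M-V/def2-TZVP//B3LYP-D3(BJ)/def2-SVP raises the barrier, counted from the minimum at the reactant end of the path, by 6.7 kcal/mol.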